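One group is swapped, and that is the whole difference between our two structures. On the board we draw the reaction of the trifluoromethoxy member, `C[O:8][C@@:4]1(COC(F)(F)F)[N:2]=[N:9]1>>C[O:8][C:4]COC(F)(F)F.[N:2]#[N:9]`, and beside it that of the methyl member, `CC[C@:4]1([O:8]C)[N:2]=[N:9]1>>CC[C:4][O:8]C.[N:2]#[N:9]`. Both molecules carry a three-membered ring with two nitrogens and one carbon. In each, the ring carbon C4 bears a methoxy group through O8 and a methylene group. That methylene carries the trifluoromethoxy group in one member and the methyl group in the other. The swapped group stands on no reacting atom but on a neighbour of one: the methylene carbon lies between it and C4.

What has to happen is the same in both drawings. C4-N2 and C4-N9 break, N2 and N9 leave as dinitrogen, and C4 keeps O8 and the methylene carbon.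

We have some open questions on the board. How high is the barrier in each member? What does a group at this distance do to the two ring bonds at C4? Does any reacting atom carry a different charge from one member to the other?

We begin with the energies, and one convention covers them: the level is ωB97M-V/def2-TZVP//B3LYP-D3(BJ)/def2-SVP in the gas phase and the energies are given in electronic energy, unless something else is named; a barrier is counted from the minimum at the reactant end of the path. For the pair, going from the trifluoromethoxy member to the methyl member raises the barrier in electronic energy above the minimum at the reactant end of the path at ωB97M-V/def2-TZVP//B3LYP-D3(BJ)/def2-SVP in the gas phase by 4.0 kcal/mol, from 25.7 kcal/mol to 29.7 kcal/mol. The level used for the geometries gives us another look, and there the trifluoromethoxy member has a barrier of 24.0 kcal/mol in electronic energy above the minimum at the reactant end of the path at B3LYP-D3(BJ)/def2-SVP in the gas phase for the trifluoromethoxy member. Beside it, the methyl member has a barrier of 27.9 kcal/mol in electronic energy above the minimum at the reactant end of the path at B3LYP-D3(BJ)/def2-SVP in the gas phase for the methyl member.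

Now we look inside each saddle point, with one more convention in place: by bond order is meant the Wiberg bond order in the IAO basis, by charge the IAO charge, at B3LYP-D3(BJ)/def2-SVP. As for the position on the path, the transition state is early in both members. The swapped group hangs on the methylene at C4, and the ring bonds at C4 are the next thing to ask about. How long are they in the trifluoromethoxy member? In the optimised structure, C4-N9 at the transition state of the trifluoromethoxy member, 2.00 Å, is longer than C4-N2, 1.72 Å. And in the methyl member? There, C4-N9 at the transition state of the methyl member, 2.01 Å, is longer than C4-N2, 1.71 Å. Setting the two structures side by side, the two members are about the same in the C4-N2 distance, the C4-N9 distance, the charge on C4 and the charge on N2, all at the transition state.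

Where does each step end? The calculation has the reaction energy in electronic energy between the minima at the two ends of the path at ωB97M-V/def2-TZVP//B3LYP-D3(BJ)/def2-SVP in the gas phase for the trifluoromethoxy member, -4.2 kcal/mol, and that for the methyl member, -3.3 kcal/mol, are about the same.

That leaves the second ring nitrogen. We put its charge in the two members next to each other: the charge on N9 at the transition state of the trifluoromethoxy member, -0.09 e, is more positive than that at the transition state of the methyl member, -0.14 e.

Does the charge on N9 at the transition state go along with the barrier in this pair?

In this pair the lower barrier in electronic energy above the minimum at the reactant end of the path at ωB97M-V/def2-TZVP//B3LYP-D3(BJ)/def2-SVP in the gas phase goes with the less negative charge on N9 at the transition state.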